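`C[CH:9]=[O:8]` and `C/[CH:12]=[N:7]/[CH3:6]` are the two molecules at the start of the first reaction, and `C[C:2](=O)[NH2:10]` and `N/[CH:4]=[CH:5]\O` are the two at the start of the second reaction. I take nothing from names and read each drawing atom by atom.

The first reaction begins with acetaldehyde. Its carbon C9 bears a methyl group and one hydrogen and is joined to O8 by a double bond. The partner is an imine. Carbon C12 bears a methyl group and one hydrogen and is joined to N7 by a double bond, and N7 bears the methyl carbon C6. H6 is one of the three hydrogens on C6. What comes out is `C[CH2:9][O:8][CH:12](C)[N:7]=[CH2:6]`. Checking it against the start gives the list of changes. C9-H6 forms and C12-O8 forms. C6-H6 breaks. C9-O8 drops to a single bond, C12-N7 drops to a single bond, and C6-N7 rises to a double bond. Two bonds form and one breaks, and three others change their order. At the end O8 is an ether oxygen between C9 and C12, C9 with its methyl group has become an ethyl group, and C6 is a methylene end doubly bonded to N7. The carbonyl group is gone, and the carbon-nitrogen double bond stands on the other side of N7. The reacting atoms H6, C6, N7, C12, O8 and C9 form a ring of six atoms at the saddle point.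

The second reaction begins with acetamide. Carbon C2 bears a methyl group, a doubly bonded oxygen without a label, and the amino group N10. The partner is an alkene, C4 joined to C5 by a double bond, with an amino group on C4 and a hydroxyl group on C5. What comes out is `C[C:2](=O)[C@@H:4](N)[C@@H:5](O)[NH2:10]`. C2-C4 forms and N10-C5 forms. C2-N10 breaks. C5-C4 drops to a single bond. Again two bonds form and one breaks. The acetyl group has left its nitrogen and sits on C4, where it makes a methyl ketone of what was an amide. N10 sits on C5 beside the hydroxyl group. C4 and C5 are both drawn as stereocentres in the product. Every hydrogen stays on the atom that held it at the start. The reacting atoms C2, N10, C5 and C4 form a ring of four atoms at the saddle point.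

Now the two side by side, read off the drawings alone. Each brings a carbonyl compound to a partner with a double bond, each forms two bonds and breaks one, and each closes its reacting atoms into a ring. The differences are several. The rings have six and four atoms. The aldehyde's carbonyl group is used up, while the amide's carbonyl group is still drawn at the end. The imine's double bond moves to the neighbouring position, while the alkene's double bond is spent with nothing in its place. One product is an ether with a terminal imine; the other is a ketone with two amino groups and a hydroxyl group. The elements at the new bonds differ too: carbon to hydrogen and carbon to oxygen in one, carbon to carbon and nitrogen to carbon in the other.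

On the count of molecules and on the place of hydrogen, one or more of the bonds that form or break in the first reaction end at a hydrogen atom, in the second reaction none does; both start from two molecules and end as one.

All barriers here stand at ωB97M-V/def2-TZVP on geometries from B3LYP-D3(BJ)/def2-SVP in the gas phase; each barrier is counted from the separated molecules. A frequency calculation at B3LYP-D3(BJ)/def2-SVP gives the zero-point and thermal terms; the temperature is 298.15 K. The barrier of the first reaction, kind by kind, in kcal/mol: 38.5 (electronic energy), 38.8 (with zero-point energy), 37.5 (enthalpy), 51.1 (free energy, harmonic, 1 atm), 49.6 (free energy, low modes after Grimme, 1 M). From electronic energy to free energy, the second reaction's barrier in kcal/mol reads 39.3 (electronic energy), 40.6 (zero-point energy added), 39.0 (enthalpy), 54.8 (free energy, harmonic, 1 atm), 52.6 (free energy, low modes after Grimme, 1 M). Moving the standard state from 1 atm to 1 M lowers both free-energy barriers by 1.9 kcal/mol at 298.15 K (RT ln 24.46): in each reaction two molecules become one saddle point. Apart from the standard state, the last step moves the first reaction's barrier by about +0.3 and the second's by about -0.2 kcal/mol: the low modes' treatment after Grimme.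

Setting the hydrogen transfer beside the acetyl transfer, the calculation finds that in electronic energy the two barriers lie within 1.0 kcal/mol of each other; in free energy (low modes after Grimme, 1 M) the second reaction's is the higher by 3.0 kcal/mol. For the aldehyde with the imine and for the amide with the alkene, zero-point energy shifts the first reaction's barrier by +0.3 and the second reaction's by +1.3 kcal/mol; 1.0 kcal/mol lies between the two steps, and the lower one is the first reaction's. With four bonds to hydrogen on the aldehyde, seven on the imine, and five on each of the amide and the alkene, the first reaction has eleven modes above 2,500 cm-1 in the two separate molecules and ten at the saddle point; the second has ten and ten; in both the first count equals the number of bonds to hydrogen atoms. In the computed split, the modes above 2,500 cm-1 move the first reaction's barrier by -4.0 and the second's by -2.4 kcal/mol: the first reaction's part is the lower by 1.6 kcal/mol; all other modes together move the first's by +4.3 and the second's by +3.7 kcal/mol. As in 72 of 100 pairs of this kind, the reaction with a hydrogen among the atoms whose bonds form or break has the lower zero-point step. For the hydrogen that goes from the methyl carbon to the carbonyl carbon, +0.3 kcal/mol is the first reaction's zero-point step; the 275 reactions from two molecules, where a hydrogen goes from carbon to carbon, have a median of -0.4, with the first tenth at -1.3 and the last at +0.4 kcal/mol: it lies between the two tenths. Turning to the amide and the alkene, the second reaction's zero-point step, +1.3 kcal/mol, lies between the first and the last tenth of the 346 reactions from two molecules with no hydrogen among the atoms whose bonds form or break, whose changing bonds close a ring of four: median +1.3, first and last tenth +0.5 and +2.3 kcal/mol.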